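I start with the drawing. The reaction is `C[B:9](C)[C@H:3]1[CH:7]=[CH:8][C:2](Br)=[CH:4]1>>C[B:9](C)[C@@H:7]1[CH:3]=[CH:4][C:2](Br)=[CH:8]1`. Boron B9 carries two methyl groups and sits on C3. C3 also carries one hydrogen and lies in a five-membered carbon ring. Its ring neighbours are C7 and C4. Bromine sits on C2, which lies between C4 and C8. On the left the ring double bonds are C7-C8 and C2-C4. On the right they are C3-C4 and C8-C2, and boron sits on C7. So B9-C7 forms and B9-C3 breaks. C7-C8 drops to a single bond, and so does C2-C4. C3-C4 rises to a double bond, and so does C8-C2. I name the step now.

The step drawn here, read from left to right, is a [1,5]-sigmatropic shift of a boryl group around a cyclopentadiene ring. The two sides of this step are mirror images of one molecule, which a drawing without stereo marks does not show: the step is degenerate.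

I write down what a forecaster would say from these structures alone. The forecaster reasoned that the empty orbital on boron could reach the filled pi system of the ring. It pictured boron bridging C3 and C7 with partial bonds to both carbons. The forecaster judged that the bromine would add no bias between the two ends. It concluded that the transition state should sit centrally. It expected the two bond changes to run in concert. It assumed there would be no intermediate plateau. It expected a single smooth stage through one transition state. The forecaster argued that boryl shifts on such rings should be intrinsically facile. It reasoned that the bromine should trim the barrier by induction. It inferred a value for the barrier from those two points.

Now I commit to the path. My energies need a convention. What follows is electronic energy at B3LYP-D3(BJ)/def2-SVP in the gas phase wherever nothing else is named, with each barrier counted from the minimum at the reactant end of the path. Charges are IAO charges and bond orders are Wiberg bond orders in the IAO basis. I watch boron B9 and its two carbons, C7 and C3. At 1% of the stretch of the path in which the bonds change the electronic energy at B3LYP-D3(BJ)/def2-SVP in the gas phase is 0.6 kcal/mol above the minimum at the reactant end of the path, with B9-C7 at 2.20 Å (bond order 0.17), B9-C3 at 1.63 Å (0.83).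

Where does the transition state lie? The transition state comes at 50% of the stretch of the path in which the bonds change. How far have the boron bonds gone there? The blind forecast that the transition state would be central holds: the two forming and breaking bonds have made 50% of their change in bond order at the transition state, on average: by that measure (under 40% early, over 60% late) it is central; where it lies on the way, in per cent of the stretch, is another measure.

The sequence at boron comes next. The blind forecast that the two bonds would change together along the path is left without a verdict here.

How high is the top of the path? The calculation gives a 4.3 kcal/mol barrier in electronic energy above the minimum at the reactant end of the path at ωB97M-V/def2-TZVP//B3LYP-D3(BJ)/def2-SVP in the gas phase. Beside it stands a 4.6 kcal/mol barrier in electronic energy above the minimum at the reactant end of the path at B3LYP-D3(BJ)/def2-SVP in the gas phase. The blind forecast of 13.0 kcal/mol for the barrier in electronic energy above the minimum at the reactant end of the path at B3LYP-D3(BJ)/def2-SVP in the gas phase came out 8.4 kcal/mol too high.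

The blind forecast that the path would run in one stage holds: the path has a single stage.

I check boron once more, at C7 and at C3. At 98% of the stretch of the path in which the bonds change the electronic energy at B3LYP-D3(BJ)/def2-SVP in the gas phase is 0.7 kcal/mol above the minimum at the reactant end of the path, with B9-C7 at 1.63 Å (bond order 0.83), B9-C3 at 2.20 Å (0.17). Across the step, the calculation finds a reaction energy of 0.0 kcal/mol in electronic energy between the minima at the two ends of the path at B3LYP-D3(BJ)/def2-SVP in the gas phase.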